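`C=C/[CH:1]=[N+:8](/C)[CH2-:3].CO[C:2]#[CH:4]>>C=C[C@H:1]1[N:8](C)[CH2:3][C:2](OC)=[CH:4]1`

`C=C/[CH:1]=[N+:8](/C)[CH2-:3].CC[C:2]#[CH:4]>>C=C[C@H:1]1[N:8](C)[CH2:3][C:2](CC)=[CH:4]1`

The two reactions shown share their class: either one, taken from left to right as drawn, is a 1,3-dipolar cycloaddition of an azomethine ylide to an alkyne.

The methoxy member and the ethyl member have one azomethine ylide in common on the left-hand side, and in each the left-hand side holds two molecules and the right-hand side one. In that ylide C1 carries a vinyl group and is double-bonded to N8; N8 bears a methyl group and a formal positive charge, and it is bonded to C3, a methylene end with a formal negative charge. The partner is a terminal alkyne, with C2 triple-bonded to C4 and a hydrogen on C4. On the right-hand side stands a five-membered ring of C1, N8, C3, C2 and C4, and neither formal charge remains. The new bonds are C1-C4 and C3-C2. C1-N8 drops to a single bond, and C4-C2, triple on the left-hand side, is a double bond on the right-hand side; no bond breaks. The one group that is changed stands on C2: the methoxy member has a methoxy group there, bonded through its oxygen, and the ethyl member has an ethyl group. On both sides the group sits directly on C2, an atom whose bonds change.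

Reaction energies are ranked with their signs, the more negative being the lower, and not ranked at 1.0 kcal/mol or less apart; reactants and products keep the structures optimised at B3LYP-D3(BJ)/def2-SVP, where their harmonic frequencies are computed as well; right-hand side less left-hand side, taken between the separate, relaxed molecules of the two sides: that is either member's reaction energy; what is compared throughout is the reaction energy at B3LYP-D3(BJ)/def2-SVP in the gas phase; the zero-point-corrected energy of a molecule is its electronic energy together with what its harmonic vibrations hold at absolute zero.

In electronic energy the methoxy member shows a reaction energy of -87.5 kcal/mol, the ethyl member one of -76.8 kcal/mol: a difference of 10.7 kcal/mol, and the methoxy member lies lower.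

The methoxy member's reaction energy in the zero-point-corrected energy amounts to -82.2 kcal/mol, the ethyl member's to -71.9 kcal/mol; the methoxy member's reaction energy is the lower of the two, by 10.3 kcal/mol.

The ethyl member's reaction energy less the methoxy member's equals the energy of an exchange on paper, in which the ethyl member's reaction runs forwards and the methoxy member's backwards.

Between electronic energy and the zero-point-corrected energy the shifts in reaction energy are +5.3 kcal/mol for the methoxy member, +4.9 kcal/mol for the ethyl member; the difference was +10.7 kcal/mol and becomes +10.3 kcal/mol: a change of 0.4 kcal/mol.

For 545 pairs from 374 reactions of the class, one reaction energy shifts by 4.8 kcal/mol and a pair's difference by 0.3 kcal/mol (median sizes); in eight pairs out of ten the difference changes by 0.7 kcal/mol at most; for the 468 pairs that can be ranked in electronic energy, the ranking in the zero-point-corrected energy is the same in 458, reversed in none and too close to call in 10; this pair is part of that count.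

For a pair of the class that was not counted, take the difference in the zero-point-corrected energy to be its value in electronic energy: within 0.7 kcal/mol of that value eight times out of ten; the ranking is kept in 458 of 468 ranked pairs; for a single reaction energy the median shift is 4.8 kcal/mol, two times the difference's 0.3 kcal/mol or more; agreement between the two settings is counted; the accuracy of the harmonic treatment is a separate matter.

In this pair the difference changes by 0.4 kcal/mol, within the rule's 0.7 kcal/mol; and the methoxy member keeps the lower reaction energy from electronic energy to the zero-point-corrected energy.

How often such an estimate holds was counted on some computed cases of the class; for further cases it may hold less often.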